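The question set is to follow the step `CC(C)C[C:1]#[N+:3][CH-:4][C:8](C#N)=[CH2:7]>>CC(C)C[C:1]1=[N:3][CH:4]=[C:8](C#N)[CH2:7]1` along its path, and to say where its transition state lies and how high its barrier stands.

On the left, C1 carries the isobutyl group and is drawn triple-bonded to N3, which bears the formal positive charge. N3 is bonded to C4, a carbon with one hydrogen and the formal negative charge. C4 is bonded to C8, and C8 carries the cyano group and is double-bonded to C7, a methylene end. C1 and C7 are the two ends of this chain, with N3, C4 and C8 between them. On the right, C1-C7 is a new bond. The drawn product holds a five-membered ring with one nitrogen in it. The isobutyl group and the cyano group are still on the atoms that carried them on the left. C1-N3 is drawn triple on the left and double on the right, C4-C8 gains double-bond character, and C8-C7 drops to a single bond. The bond that forms is C1-C7, and no bond is drawn as breaking. The formal charges on N3 and C4 are gone on the right.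

The step drawn here, read from left to right, is a 1,5-electrocyclisation of a C-vinyl nitrile ylide.

For the numbers that come next, unless something else is named, an energy here is an electronic energy at B3LYP-D3(BJ)/def2-SVP in the gas phase and a barrier is counted from the minimum at the reactant end of the path. Throughout, charges are IAO charges and bond orders are Wiberg bond orders in the IAO basis. The path runs in one stage. The bond to watch is C1-C7, which joins the carbon bearing the isobutyl group to the methylene end.

Where does the transition state lie? 31% of the stretch of the path in which the bonds change lies before the transition state. The atoms to look at next are C1 and C7. Once 31% of the stretch of the path in which the bonds change lies behind, the electronic energy at B3LYP-D3(BJ)/def2-SVP in the gas phase has come to 12.2 kcal/mol above the minimum at the reactant end of the path; C1-C7 measures 2.45 Å (bond order 0.33).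

How high is the barrier? The climb comes out as a 12.2 kcal/mol barrier at B3LYP-D3(BJ)/def2-SVP in the gas phase, in electronic energy, above the minimum at the reactant end of the path. Beside it, the calculation gives a 9.8 kcal/mol barrier at ωB97M-V/def2-TZVP//B3LYP-D3(BJ)/def2-SVP in the gas phase, in electronic energy, above the minimum at the reactant end of the path.

How far has the forming bond changed at the transition state? At the transition state the forming bond stands at 24% of its change in bond order; under 40% counts as early and over 60% as late, so it is early; the per cent of the stretch measures something else, the place on the way.

Then C1-C7 is again the bond to look at. Once 98% of the stretch of the path in which the bonds change lies behind, the electronic energy at B3LYP-D3(BJ)/def2-SVP in the gas phase has come to 30.6 kcal/mol below the minimum at the reactant end of the path; C1-C7 measures 1.67 Å (bond order 0.96). At 98% of that stretch the path is not yet at its end: the energy there lies 13.6 kcal/mol above the minimum at the product end of the path. The calculation finds a reaction energy of -44.2 kcal/mol at B3LYP-D3(BJ)/def2-SVP in the gas phase, in electronic energy, between the minima at the two ends of the path. With the geometries unchanged, a better level, ωB97M-V/def2-TZVP, gives this step a reaction energy of -52.6 kcal/mol.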